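`C/[C:2]([CH3:9])=[CH:6]/[CH:7]=[N:5]/c1ccco1`

C2 bears two methyl groups, one of them C9, and N5 bears a furan ring, joined through the ring carbon next to the ring oxygen, in the reaction drawn as `C/[C:2]([CH3:9])=[CH:6]/[CH:7]=[N:5]/c1ccco1>>C[C:2](=[CH2:9])/[CH:6]=[CH:7]\[NH:5]c1ccco1`. As drawn, from left to right, this step is a [1,5] sigmatropic shift of hydrogen from a methyl group, cis to the imine carbon and facing the lone pair of nitrogen, to the nitrogen of a 1-azadiene, giving a dienamine.

What is each molecule? On the left stands `CC(C)=C/C=N/c1ccco1`, an open-chain imine, with a carbon-nitrogen double bond at C7-N5 and a carbon-carbon double bond at C2-C6. On the right stands `C=C(C)/C=C\Nc1ccco1`, a secondary amine whose nitrogen is attached to a carbon-carbon double bond, with a methylene end at the other end of the chain.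

Which bonds are new on the product side, and which are gone? H9-N5 forms and H9-C9 breaks: H9 is bonded to C9 on the left and to N5 on the right. C7-N5 drops to a single bond and C6-C7 rises to a double bond. C2-C6 drops to a single bond and C9-C2 rises to a double bond.

How are the reacting atoms placed along the chain? Counted along it, C9, C2, C6, C7 and N5 are five atoms, and H9 is bonded to one end of that chain on each side of the reaction. As drawn in the product, C2 and N5 stand cis across the C6-C7 double bond.

Geometries, harmonic frequencies and energies are all computed at B3LYP-D3(BJ)/def2-SVP in the gas phase; both reaction energies are differences between the reactant and the product, each at its lowest located minimum, product side less reactant side; throughout this class one molecule becomes another; 298.15 K, every species an ideal gas at 1 atm. This step has an electronic reaction energy of 8.7 kcal/mol; in free energy it stands at 9.3 kcal/mol: a correction of +0.6 kcal/mol. By itself the entropy term is +0.1 kcal/mol: no molecule is gained or lost, so little free motion is traded for vibration or back; zero-point energy and thermal enthalpy make up the other +0.5 kcal/mol of the correction. For the 14,077 computed steps of whatever class in which one molecule becomes another, the largest with 26 non-hydrogen atoms, the middle one of the corrections is 0.0 kcal/mol; four in five stay between -1.7 kcal/mol and +2.8 kcal/mol; for any such step of a class not counted here the electronic reaction energy stands as the estimate; margin 2.8 kcal/mol. For the 71 steps counted in this class alone the correction has a median of +1.2 kcal/mol and spans +0.7 kcal/mol to +2.0 kcal/mol in four cases of five; this step lies under that range. With the class known, add 1.2 kcal/mol to a further step's electronic reaction energy to get the one in free energy, with a margin of 0.8 kcal/mol, that range's farthest reach from its median; both margins are on the correction between the two kinds of energy, neither on the level's own error. Worked on this step, the rule by the count of molecules keeps 8.7 kcal/mol; computed: 9.3 kcal/mol; 0.6 kcal/mol apart, inside the count's margin of 2.8 kcal/mol. By the class's median, 8.7 kcal/mol plus 1.2 kcal/mol, the estimate for this step is 9.9 kcal/mol: a gap of 0.6 kcal/mol to the computed 9.3 kcal/mol, inside the class's margin of 0.8 kcal/mol; the two estimates are equally close; a step beyond the end of the class's range that lies nearer the median can still lie inside the class's margin, which is that range's longer side.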